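`C/[N:7]=[CH:3]/[CH:4]=[C:8](/[N+](=O)[O-])[CH3:5]>>C[NH:7]/[CH:3]=[CH:4]\[C:8]([N+](=O)[O-])=[CH2:5]`

`C/[N:7]=[CH:3]/[CH:4]=[C:8](/C1CCCC1)[CH3:5]>>C[NH:7]/[CH:3]=[CH:4]\[C:8](C1CCCC1)=[CH2:5]`

Read from left to right, both reactions drawn here are of one class: each is a [1,5] sigmatropic shift of hydrogen from a methyl group, cis to the imine carbon and facing the lone pair of nitrogen, to the nitrogen of a 1-azadiene, giving a dienamine.

One swap separates the two drawings: the nitro member has a nitro group on C8, and the cyclopentyl member has a cyclopentyl ring there, joined to C8 through one ring carbon. The rest of the drawing is common to both. Each reactant's azadiene backbone is an open chain. N7 carries a methyl group and is double-bonded to C3, C3 is single-bonded to C4, and C4 is double-bonded to C8. Besides the swapped group, C8 carries the methyl carbon C5, which holds H5. In both reactions the H5-N7 bond forms and the H5-C5 bond breaks. Along the chain, C3-N7 drops to a single bond, C4-C3 rises to a double bond, C8-C4 drops to a single bond and C5-C8 rises to a double bond. Worth remembering where the swapped group sits: on C8, an atom of two of those changing chain bonds and right next to C5, the carbon that gives up H5. No bond inside the group itself changes in the drawing. Each product has the former H5 on N7, beside the methyl group there, a C3-C4 double bond and a methylene end at C5, with the swapped group still on C8.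

Both media use one set of geometries, optimised in the gas phase; all barriers here are electronic energies from one level, B3LYP-D3(BJ)/def2-SVP; a barrier means, for both members, the height above the reactant at its lowest located minimum; no lower barrier is named where the two lie within 1.0 kcal/mol. In the gas phase one finds a barrier of 26.5 kcal/mol for the nitro member and of 25.6 kcal/mol for the cyclopentyl member; the gap, 0.9 kcal/mol, is too close to call. In a conductor-like polarizable continuum model of toluene, the nitro member has a barrier of 27.0 kcal/mol and the cyclopentyl member one of 25.8 kcal/mol; the cyclopentyl member's is the lower by 1.2 kcal/mol. The change from the gas phase to the conductor-like model of toluene moves the nitro member's barrier by +0.5 kcal/mol and the cyclopentyl member's by +0.2 kcal/mol; the gap, the cyclopentyl member's barrier less the nitro member's, goes from -0.9 kcal/mol to -1.2 kcal/mol: a move of 0.3 kcal/mol. Taking the counted pairs of the class together, 163 pairs of 135 reactions, by size, the median move is 0.2 kcal/mol for a barrier and 0.2 kcal/mol for a gap, and eight gaps of ten move by 0.6 kcal/mol or less; taken over the 91 pairs whose gap is called in the gas phase: the same order in the conductor-like model of toluene in 86, the other order in none, too close to call in 5; the class's count takes in this pair too. Where a further pair of the class comes in, carry the gap over from the gas phase to the conductor-like model of toluene unchanged and allow 0.6 kcal/mol, which covers eight cases of ten; a single barrier moves no further here than a gap: 0.2 kcal/mol in the median against 0.2 kcal/mol; what is counted is what the change of medium does to a pair's gap, not the error of the continuum model. This pair's gap moves by 0.3 kcal/mol, within the allowance of 0.6 kcal/mol; too close to call in the gas phase, the pair's order is called in the conductor-like model of toluene: the cyclopentyl member has the lower barrier.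

How often such an estimate holds was counted on some computed cases of the class; for further cases it may hold less often.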